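A: Start from the drawings. The hydrogen member is `C[CH:3]1[O:6][C:1](=O)[O:5]1`, the hydroxy member is `C[C:3]1(O)[O:6][C:1](=O)[O:5]1`. Each has a ring of four atoms as drawn: C3, O6, C1 and O5. C1 carries the carbonyl oxygen outside the ring, and C3 carries a methyl group.

B: And the group that varies?

A: It sits on C3 itself, an atom that gives up a bond. C3-O5 breaks and C1-O6 breaks. Carbon dioxide leaves as C1-O5 becomes a double bond, and C3-O6 rises to a double bond in `CC=O` or `CC(=O)O`.

B: What would one say before seeing any number?

A: The forecaster reasoned that C3 would take on positive character as its bond to the departing carbonate oxygen stretched. It reasoned that a lone pair of the hydroxy oxygen would share that character, while the hydrogen should offer nothing of the kind. The forecaster also expected the hydroxy step to release more energy, which should help its barrier. The hydroxy member was therefore expected to have the lower barrier, by a clear gap.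

B: The convention, please.

A: Throughout, energies are given in electronic energy at ωB97M-V/def2-TZVP//B3LYP-D3(BJ)/def2-SVP in the gas phase, unless something else is named, and a barrier is counted from the minimum at the reactant end of the path. On which member: the blind forecast that the hydroxy member would have the lower barrier holds: the barrier in electronic energy above the minimum at the reactant end of the path at ωB97M-V/def2-TZVP//B3LYP-D3(BJ)/def2-SVP in the gas phase for the hydroxy member, 20.0 kcal/mol, is lower than that for the hydrogen member, 31.5 kcal/mol.

B: The size of the gap?

A: The blind forecast of 7.0 kcal/mol for the gap by which the hydroxy member would lie below the other, both barriers taken in electronic energy above the minimum at the reactant end of the path at ωB97M-V/def2-TZVP//B3LYP-D3(BJ)/def2-SVP in the gas phase, came out 4.5 kcal/mol too small. Said directly, the barrier in electronic energy above the minimum at the reactant end of the path at ωB97M-V/def2-TZVP//B3LYP-D3(BJ)/def2-SVP in the gas phase of the hydroxy member lies 11.5 kcal/mol below that of the hydrogen member.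

B: Where do the two steps end?

A: At the product end, the reaction energy in electronic energy between the minima at the two ends of the path at ωB97M-V/def2-TZVP//B3LYP-D3(BJ)/def2-SVP in the gas phase for the hydroxy member, -23.7 kcal/mol, is lower than that for the hydrogen member, -12.8 kcal/mol.

B: Now the saddle points. The reacting atoms form a ring of four atoms in each. The varied group stands on C3. I would ask about C3-O5.

A: In the optimised structures, C3-O5 at the transition state of the hydroxy member, 1.96 Å, is longer than that bond at the transition state of the hydrogen member, 1.92 Å.

B: How far has it come in bond order?

A: A definition is needed: by bond order is meant the Wiberg bond order in the IAO basis, at B3LYP-D3(BJ)/def2-SVP. For that bond, the share of its change in bond order that C3-O5 has made at the transition state of the hydrogen member, 62%, and that at the transition state of the hydroxy member, 65%, are about the same.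

B: Then the bond across the ring, C1-O6.

A: Its progress differs between the members: the share of its change in bond order that C1-O6 has made at the transition state of the hydrogen member, 56%, is larger than that at the transition state of the hydroxy member, 43%.

B: What about the position of the saddle point on the path?

A: The calculation finds that the transition state is central in both members.

B: And the C1-O6 length at the transition state, beside the barrier?

A: In this pair the lower barrier in electronic energy above the minimum at the reactant end of the path at ωB97M-V/def2-TZVP//B3LYP-D3(BJ)/def2-SVP in the gas phase goes with the shorter C1-O6 distance at the transition state.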